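What did the forecaster have to go on? Only the drawn structures, the list of bonds that change, and the method and medium. No energy, no length and no frequency of the calculation was available to it.

The reaction is `O=C[c:5]1[nH]cn[cH:9]1>>O=C[C@H:5]1NC=[N+]=[C-:9]1`. The reactant `O=C[c:5]1[cH:9]nc[nH]1` is a five-membered ring with two nitrogen atoms and a formyl group on C5. C9 is the ring carbon next to C5, and it carries H9. In the step C9-H9 breaks and C5-H9 forms. C5 and C9 are bonded to each other, so H9 and the two carbons make a ring of three atoms at the transition state. In the product `O=C[C@@H:5]1[C-:9]=[N+]=CN1` C5 carries four substituents, and C9 is drawn with a negative formal charge beside a positively charged nitrogen.

How high should the barrier be? The forecaster reasoned that the ring would give up its cyclic stabilization and that C9 would be left as a divalent carbon. It reasoned that the reverse migration of hydrogen to such a carbon should cost almost nothing. The forward barrier was therefore expected to be the cost of reaching the product plus a small increment. The forecaster thought that the formyl group would be of no help, since its conjugation with the ring should be lost at a saturated C5.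

Where should the transition state lie, and how long should the two bonds to H9 be? The forecaster argued that a product so high in energy should pull the transition state toward itself. H9 was expected to be bound mainly to C5 already, and its distance to C9 was expected to be the longer one. The forecaster held that neither distance could grow very long, because the hydrogen would bridge two carbons that are bonded to each other.

What does the geometry look like? The calculation gives a saddle point with a single imaginary frequency of 1014i cm-1, and it shows 1.24 Å for C5-H9 and 1.42 Å for C9-H9 at the transition state. For reference, the calculation gives C9-H9 measuring 1.09 Å at the reactant end of the path and C5-H9 measuring 1.11 Å at the product end of the path. As to the course of the path, along the path the bonds change in one stage.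

How far have the bonds changed there? A word on terms: by bond order is meant the Wiberg bond order in the IAO basis, by charge the IAO charge, at B3LYP-D3(BJ)/def2-SVP. By that count, the two forming and breaking bonds have made 64% of their change in bond order on average at the transition state.

What does the climb cost? For the energies, the level is ωB97M-V/def2-TZVP//B3LYP-D3(BJ)/def2-SVP in the gas phase and the energies are given in electronic energy, unless something else is named; a barrier is counted from the minimum at the reactant end of the path. The calculation gives an 82.9 kcal/mol barrier in electronic energy above the minimum at the reactant end of the path at ωB97M-V/def2-TZVP//B3LYP-D3(BJ)/def2-SVP in the gas phase. For the step as a whole it gives a reaction energy of 73.8 kcal/mol in electronic energy between the minima at the two ends of the path at ωB97M-V/def2-TZVP//B3LYP-D3(BJ)/def2-SVP in the gas phase. At this level the barrier to the reverse migration is therefore higher than the forecaster's guess of almost nothing.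

Now the guesses, one at a time. On the energy, the blind forecast of 88.0 kcal/mol for the barrier in electronic energy above the minimum at the reactant end of the path at ωB97M-V/def2-TZVP//B3LYP-D3(BJ)/def2-SVP in the gas phase came out 5.1 kcal/mol too high. On the position of the saddle point, the blind forecast that the transition state would be late holds: this is a late transition state. On the bond that forms, the blind forecast of 1.28 Å for C5-H9 at the transition state came out 0.04 Å too long, which counts as a hit. On the bond that breaks, the forecast of 1.40 Å for C9-H9 came out 0.02 Å too short, which counts as a hit.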